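I start with the drawing, before any energy. The first molecule is `F[C:6]([CH:4]=[CH2:5])=[CH2:1]`. It is a chain of four carbons with two double bonds. The fluorine sits on C6, an inner carbon of the chain. C4, the other inner carbon, carries one hydrogen. C1 and C5 are the two ends, and each is a bare methylene end. C1 is bonded directly to the carbon that bears fluorine. C5 is separated from that carbon by C4.

The second molecule is `N#C[C:9](C#N)=[CH2:3]`. Both cyano groups sit on C9. Its partner C3 is a bare methylene end, with nothing on it but hydrogens.

Now the fork. The chain offers two ends and the alkene offers two ends, so there are two ways to pair them. I write out the para pairing.

`F[C:6]([CH:4]=[CH2:5])=[CH2:1].N#C[C:9](C#N)=[CH2:3]>>N#C[C:9]1(C#N)[CH2:5][CH:4]=[C:6](F)[CH2:1][CH2:3]1`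

Here C5-C9 forms and C1-C3 forms. The product is `N#CC1(C#N)CC=C(F)CC1`. Now I write out the meta pairing.

`F[C:6]([CH:4]=[CH2:5])=[CH2:1].N#C[C:9](C#N)=[CH2:3]>>N#C[C:9]1(C#N)[CH2:1][C:6](F)=[CH:4][CH2:5][CH2:3]1`

Here C5-C3 forms and C1-C9 forms. The product is `N#C[C:9]1(C#N)[CH2:3][CH2:5][CH:4]=[C:6](F)[CH2:1]1`. Either way two bonds form and a ring of six atoms closes. Either way C4-C6 rises to a double bond. C5-C4 drops to a single bond, and so does C6-C1. The bond between C9 and C3 drops to a single bond as well. So the two paths differ only in which end meets which.

What would a forecaster make of this from the structures alone? From the drawing one would expect the two cyano groups to make C3 the reactive end of the alkene. The forecaster expected that the bond to C3 would form ahead of the bond to C9 on both paths. On the para path that would mean C1-C3 forming early. The forecaster reasoned that positive charge would then gather on C6 and C5, and that the lone pairs of fluorine would donate into it. On the meta path C5-C3 would form early. Charge would then sit on C4 and C1, and fluorine on the central carbon of that fragment would offer no stabilization. The forecaster expected that the para path would have the lower barrier. The forecaster reasoned that fluorine is a weak donor, and that the margin between the paths should stay small.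

The level is ωB97M-V/def2-TZVP//B3LYP-D3(BJ)/def2-SVP in the gas phase, the energies are given in electronic energy and a barrier is counted from the separated molecules, unless something else is named. On the barriers, the blind forecast that the para path would have the lower barrier holds: the barrier in electronic energy above the separated molecules at ωB97M-V/def2-TZVP//B3LYP-D3(BJ)/def2-SVP in the gas phase on the meta path, 17.0 kcal/mol, is higher than that on the para path, 14.1 kcal/mol. The blind forecast of 2.0 kcal/mol for the gap by which the para path would lie below the other, both barriers taken in electronic energy above the separated molecules at ωB97M-V/def2-TZVP//B3LYP-D3(BJ)/def2-SVP in the gas phase, came out 0.9 kcal/mol too small, which counts as a hit.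

I set the two paths side by side. Here the barrier in electronic energy above the separated molecules at ωB97M-V/def2-TZVP//B3LYP-D3(BJ)/def2-SVP in the gas phase of the meta path lies 2.9 kcal/mol above that of the para path. The para path is favoured over the meta path, of the paths computed.

What sets the two transition states apart? By bond order is meant the Wiberg bond order in the IAO basis, by charge the IAO charge, at B3LYP-D3(BJ)/def2-SVP. I begin with where both paths stand. The transition state is early in both paths. The two paths are about the same in the mean share of their change in bond order that the two forming bonds have made and the charge on C1, all at the transition state.

Now I ask how the two forming bonds share the work on each path. C1-C3 is further along than C5-C9 at the para transition state, with a synchronicity of 0.46 at the para transition state. C5-C3 is further along than C1-C9 at the meta transition state, with a synchronicity of 0.57 at the meta transition state. Put directly, the synchronicity at the para transition state, 0.46, is smaller than that at the meta transition state, 0.57.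

Next I look at the carbons that are joining. The para structure carries a charge of -0.21 e on C5 at the para transition state, a charge of -0.13 e on C9 and a charge of -0.21 e on C3. The meta structure carries a charge of -0.24 e on C5 at the meta transition state, a charge of -0.22 e on C3 and a charge of -0.10 e on C9. At the one atom that both lists share as an end of the chain, the charge on C5 at the para transition state, -0.21 e, is more positive than that at the meta transition state, -0.24 e.

I turn to the two rings at the end of the paths. The reaction energy in electronic energy between the separate, relaxed molecules of the two sides at ωB97M-V/def2-TZVP//B3LYP-D3(BJ)/def2-SVP in the gas phase on the para path, -47.1 kcal/mol, and that on the meta path, -46.3 kcal/mol, are about the same.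

One more look at the barriers, with the method used for the geometries: the barrier in electronic energy above the separated molecules at B3LYP-D3(BJ)/def2-SVP in the gas phase on the meta path, 10.0 kcal/mol, is higher than that on the para path, 7.2 kcal/mol.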